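`C[BH-:5](C)[N+:7](c1ccoc1)=[CH2:1]`

Two methyl groups sit on B5, and a furan ring sits on N7, in the step as drawn: `C[BH-:5](C)[N+:7](c1ccoc1)=[CH2:1]>>C[B:5](C)[N:7](c1ccoc1)[CH3:1]`. The ring is five-membered with one oxygen, and N7 is bonded to a ring carbon that has no bond to that oxygen. The step drawn here, read from left to right, is a hydride shift from boron to carbon in the Lewis adduct of a borane and an imine. The step starts from the Lewis adduct of the borane and the imine, and the B-N bond stays; the saddle point and the path are computed here for that adduct alone, in the gas phase. On the left stands `[CH2:1]=[N+:7]([BH-:5](C)C)c1ccoc1`, a single molecule in which B5 bears a formal negative charge and N7 a formal positive charge. B5 has four bonds there, one of them to H5, and C1 is a methylene end with two hydrogens of its own, double-bonded to N7. On the right stands `C[B:5](C)[N:7]([CH3:1])c1ccoc1`, also a single molecule, drawn with no formal charge on any atom. The one new bond on the product side is H5-C1, which turns the methylene end into a methyl group on N7. The bond that is gone is B5-H5, which leaves B5 with three bonds. C1-N7 drops to a single bond. H5 starts on B5 and ends on C1, and neither side of the drawing has a bond between these two atoms; N7 is the neighbour they share. The level is B3LYP-D3(BJ)/def2-SVP in the gas phase, for geometries and harmonic frequencies too; the class is one in which one molecule becomes another; a reaction energy here is the product side's energy less the reactant side's, taken between the reactant and the product, each at its lowest located minimum. In electronic energy the reaction energy is -36.5 kcal/mol, with zero-point energy -35.4 kcal/mol: this step's correction comes to +1.1 kcal/mol. Zero-point energy is what vibrations hold even at absolute zero; as many molecules leave as entered, and what changes is how stiff the vibrations are. Whatever the class, over 14,077 computed steps in which one molecule becomes another, the largest with 26 non-hydrogen atoms, 0.0 kcal/mol is the median correction, and from -0.9 kcal/mol to +1.8 kcal/mol lie four in five; for a step whose class is not counted, that gives: the electronic reaction energy as it stands, margin 1.8 kcal/mol. The 90 steps counted for this class have their median correction at +1.8 kcal/mol, and four in five of the corrections lie between +1.1 kcal/mol and +2.8 kcal/mol; this step's own correction lies at the lower end of that range. The class's rule gives a further step's reaction energy with zero-point energy as its electronic reaction energy plus 1.8 kcal/mol, give or take 1.0 kcal/mol, as far as that range reaches from the median; neither margin says how accurate a reaction energy is at this level: each measures the spread of the correction. Here the rule by the count of molecules leaves -36.5 kcal/mol as it stands, and the calculation gives -35.4 kcal/mol: a gap of 1.1 kcal/mol, inside that rule's margin of 1.8 kcal/mol. By the class's median, -36.5 kcal/mol plus 1.8 kcal/mol, the estimate for this step is -34.7 kcal/mol: a gap of 0.7 kcal/mol to the computed -35.4 kcal/mol, inside the class's margin of 1.0 kcal/mol; on this step the class's rule is the closer of the two.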